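Which bonds have to be made and broken, atom by atom, in `CC(C)(C(F)(F)F)[C:1]#[CH:2].C[S:6][OH:7]>>CC(C)(C(F)(F)F)[C:1](=[CH2:2])[S@@:6](C)=[O:7]`?

As drawn, from left to right, this step is a syn addition of a sulfenic acid to an alkyne over five centres, giving the vinyl sulfoxide.

Two bonds are new on the product side: C1-S6 and C2-H7. One is gone: O7-H7. H7 passes from O7 to C2. C2-C1, a triple bond on the left, is a double bond on the right.

What are the two molecules on the left? One is a terminal alkyne, `[CH:2]#[C:1]C(C)(C)C(F)(F)F`. Its C2 carries one hydrogen, and its C1 carries a carbon that bears two methyl groups and a trifluoromethyl group. The other is methanesulfenic acid, `C[S:6][OH:7]`, in which S6 carries a methyl group and O7, and O7 carries H7.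

What stands on the right? One molecule, `[CH2:2]=[C:1]([S@@:6](C)=[O:7])C(C)(C)C(F)(F)F`. C2 is a methylene end with two hydrogens, one of them the former H7. C1 carries S6 and the carbon with the two methyl groups and the trifluoromethyl group. S6 carries its methyl group and O7, joined by a bond drawn single on the left and double on the right, and the drawing fixes the configuration at S6.

The two levels differ in how the energy is computed, not in the structures: the geometries are those of B3LYP-D3(BJ)/def2-SVP; the energies are electronic, in the gas phase; reaction energies are differences between the separate, relaxed molecules of the two sides. This step's reaction energy reads -16.0 kcal/mol at B3LYP/def2-SVP and -25.4 kcal/mol at B3LYP-D3(BJ)/def2-SVP: the reaction energy shifts by -9.4 kcal/mol. In this class, with 339 steps counted, the shift has a median of -6.9 kcal/mol, eight of ten from -9.5 kcal/mol to -5.3 kcal/mol; this step is among those counted and lies inside that span. Given a further step of the class, the estimate of the reaction energy at B3LYP-D3(BJ)/def2-SVP is the value at B3LYP/def2-SVP less 6.9 kcal/mol, with a margin of 2.6 kcal/mol (how far that span reaches from its median); such a margin covers the move from one level to the other and says nothing of the error left at the second. For this step the rule yields -16.0 kcal/mol less 6.9 kcal/mol, that is -22.9 kcal/mol; at B3LYP-D3(BJ)/def2-SVP the calculation gives -25.4 kcal/mol; the two values lie 2.5 kcal/mol apart, inside the margin; the rule aside, 9.4 kcal/mol separates the value at B3LYP/def2-SVP from the value at B3LYP-D3(BJ)/def2-SVP.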